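Let us begin with what the forecaster could see, and what not. It had the drawn structures, the list of bonds that change, the method and the medium. It had no energy, no length and no bond order from the calculation.

We put the reactant on the board: `C1C([C:8](=[O:9])[NH2:5])[CH2:2]1`. A three-membered carbon ring carries a primary amide group. C8 is the carbonyl carbon, O9 its oxygen, N5 the amide nitrogen. C2 is a ring carbon next to the one that holds the amide group, and H2 sits on C2. On the product side we draw `C1[C@H]([C:8]#[O+:9])[CH-:2]1` and `[NH3:5]`. Reading across, N5-H2 forms, C2-H2 breaks and N5-C8 breaks. The nitrogen leaves as ammonia with the hydrogen from the ring. The carbon fragment is drawn with a negative formal charge on C2 and a positive one on O9. The reacting atoms close a ring of five at the saddle point.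

Now the forecast. The forecaster reasoned that the amide nitrogen would be a poor leaving group. It thought that the ring hydrogen should be hard to remove as a proton. The forecaster argued that separating charges with no solvent around should be costly, and it expected a very high barrier on both counts. The forecaster concluded that the transition state should look like the products. It expected the bond from nitrogen to the carbonyl carbon to be essentially gone there, and it expected the new bond from nitrogen to hydrogen to be almost complete.

We turn to the geometry. The calculation gives N5-C8 measuring 1.36 Å at the reactant end of the path and C2-H2 measuring 1.09 Å. At the saddle point it finds lengths of 1.21 Å for N5-H2 and 1.61 Å for C2-H2 and 1.58 Å for N5-C8 at the transition state. For reference, the finished ammonia has N5-H2 measuring 1.02 Å at the product end of the path.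

How far has each bond come? A word on definitions before we answer: the charges are IAO charges and the bond orders are of Wiberg's kind, in the IAO basis, at B3LYP-D3(BJ)/def2-SVP. The calculation gives N5-H2 with a bond order of 0.57 at the transition state, C2-H2 with a bond order of 0.34 and N5-C8 with a bond order of 0.78. In terms of progress, N5-H2 has covered 62% of the way to its product bond order, and C2-H2 has covered 64% of the way to its product bond order. For the third bond, N5-C8 has covered 37% of the way to its product bond order. Over all of them, on average the three forming and breaking bonds stand at 54% of their change in bond order.

What moves at the top of the path? The calculation finds a single imaginary frequency of 1035i cm-1. Within that mode, of the stretching of the three forming and breaking bonds in the imaginary mode, C2-H2 makes up 57%, and of the stretching of the three forming and breaking bonds in the imaginary mode, N5-H2 makes up 43%. On the sequence, along the path C2-H2 and N5-H2 change together, and along the path C2-H2 changes before N5-C8. As to the overall form, the path runs in one stage.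

The charges tell where the electrons sit while the hydrogen crosses. The calculation gives a charge of -0.25 e on C2 at the reactant end of the path and a charge of -0.48 e on C2 at the transition state. On the hydrogen itself we have a charge of 0.25 e on H2.

Now we need energies, and the convention goes on the board once: unless something else is named, an energy here is an electronic energy at M06-2X/def2-TZVP on geometries from B3LYP-D3(BJ)/def2-SVP in the gas phase, and a barrier is counted from the minimum at the reactant end of the path. The calculation gives a barrier of 107.1 kcal/mol in electronic energy above the minimum at the reactant end of the path at M06-2X/def2-TZVP//B3LYP-D3(BJ)/def2-SVP in the gas phase. For the whole step it gives a reaction energy of 95.9 kcal/mol in electronic energy between the minima at the two ends of the path at M06-2X/def2-TZVP//B3LYP-D3(BJ)/def2-SVP in the gas phase.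

We go through the guesses one at a time. On the height of the climb, the blind forecast of 90.0 kcal/mol for the barrier in electronic energy above the minimum at the reactant end of the path at M06-2X/def2-TZVP//B3LYP-D3(BJ)/def2-SVP in the gas phase came out 17.1 kcal/mol too low. On the new bond to hydrogen, the blind forecast of 1.15 Å for N5-H2 at the transition state came out 0.06 Å too short, which counts as a hit. On the bond to the carbonyl carbon, the forecast of 2.05 Å for N5-C8 came out 0.47 Å too long. On the place of the saddle point along the path, the blind forecast that the transition state would be late does not hold: the transition state is central.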